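Nitrone `C=CC[N+:5](=[CH2:7])[O-:3]`: N5 carries an allyl group and a formal plus charge, C7 is a bare methylene end double-bonded to N5, and O3 is a single-bonded oxygen with a formal minus charge. Alkene `COC[CH:1]=[CH2:4]`: C1 carries the methoxymethyl group and one hydrogen, and C4 is a bare methylene end. Note to self: the ether oxygen in the methoxymethyl group is a different atom from O3, so keep the two apart. Product as drawn: `C=CC[N:5]1[CH2:7][C@@H:1](COC)[CH2:4][O:3]1`.

Read the partners as units. C7, N5 and O3 make a three-atom unit with two open ends, C7 and O3. C1 and C4 make a two-atom unit. Join the ends and a ring closes. The pairing as drawn is C7 with C1 and O3 with C4, so the carbon with the side chain ends up bonded to C7, and the bare methylene end ends up bonded to O3. C7-C1 forms and O3-C4 forms in the same step.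

Now walk round the product ring: N5, C7, C1, C4, O3, back to N5, five atoms in all. N5 and O3 stay joined as ring neighbours. N5 keeps its allyl group, and the double bond of that group is untouched. C1 keeps the methoxymethyl group and is now a stereocentre, its four different groups being hydrogen, the side chain, C7 and C4. The formal charges on N5 and O3 are gone in the product. In the calculation the saddle point is exo, and the reacting atoms form a ring of five atoms there.

No structure was relaxed in a solvent: each number there rests on single points at the gas-phase geometries and is set against the gas phase; energies are electronic, at B3LYP-D3(BJ)/def2-SVP, the barrier counted from the complex of the two partners; 0.5 kcal/mol or less counts as about the same. For this saddle point the calculation gives a barrier of 16.4 kcal/mol in the gas phase. Acetonitrile raises the barrier by 0.2 kcal/mol in the conductor-like model and lowers it by 0.4 kcal/mol in SMD: both count as about the same as in the gas phase. Toluene leaves the barrier unchanged to the tenth of a kcal/mol in the conductor-like model and lowers it by 0.4 kcal/mol in SMD: both count as about the same as in the gas phase. In the conductor-like model the barrier comes out about the same in acetonitrile and in toluene: 0.2 kcal/mol apart. The charges are IAO charges. The labelled atoms are C7, N5 and O3 of the nitrone and C1 and C4 of the alkene: at them C7-C1 forms, O3-C4 forms, C7-N5 drops to a single bond and C1-C4 drops to a single bond. The labelled atoms bear 0.30 e less charge, whatever its sign, at the transition state than at the reactant end of the path. Take 100 steps computed alike whose labelled atoms bear over 0.10 e less charge, signs aside, at the transition state: acetonitrile in the conductor-like model lowers the barrier in 31 of them, leaves it about the same in 37 and raises it in 32; this step is among the 37 with about the same barrier; in SMD acetonitrile leaves this step's barrier about the same.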